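`c1cncc([C@@H:4]([CH:7]=[CH2:6])[S:3][C:1]#[N:2])c1>>c1cncc(/[CH:4]=[CH:7]/[CH2:6][N:2]=[C:1]=[S:3])c1`

`C1CCC([C@@H:4]([CH:7]=[CH2:6])[S:3][C:1]#[N:2])C1>>C1CCC(/[CH:4]=[CH:7]/[CH2:6][N:2]=[C:1]=[S:3])C1`

The pair shown is made of two reactions of a single class: from left to right as drawn, a [3,3]-sigmatropic rearrangement of an allylic cyanate or thiocyanate to an isocyanate or isothiocyanate each time.

The 3-pyridyl member and the cyclopentyl member share one chain of six atoms, in the drawn sequence N2, C1, S3, C4, C7, C6. On the left-hand side of each reaction stands a thiocyanate: N2 is the terminal atom of the cyano group, C1 is bonded to S3, and C7 and C6 form the vinyl group on C4. On the right-hand side of each stands an isothiocyanate, with C6 as a methylene carbon that carries N2. The new bond is N2-C6, and S3-C4 is lost. C1-S3 rises to a double bond, and so does C4-C7. N2-C1 is triple on the left-hand side and double on the right-hand side, and C7-C6 drops to a single bond. The one group that is changed is the substituent on C4: the 3-pyridyl group in the 3-pyridyl member and the cyclopentyl group in the cyclopentyl member. On both sides of each reaction this group sits on C4, an atom whose bonds change. C7 stands between C4 and C6.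

The four numbers rest on the structures optimised at B3LYP-D3(BJ)/def2-SVP; the reaction energies compared are electronic ones, for the gas phase; which member has the lower, that is the more negative, reaction energy is said only for differences above 1.0 kcal/mol; for both members the reaction energy is taken between the reactant and the product, each at its lowest located minimum, right-hand side less left-hand side.

At M06-2X/def2-TZVP the reaction energy of the 3-pyridyl member is -10.7 kcal/mol and that of the cyclopentyl member -6.6 kcal/mol; the two differ by 4.1 kcal/mol, with the 3-pyridyl member the lower.

For the reaction energy at ωB97M-V/def2-TZVP the calculation returns -7.8 kcal/mol for the 3-pyridyl member and -4.4 kcal/mol for the cyclopentyl member: a difference of 3.4 kcal/mol, and the 3-pyridyl member lies lower.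

On paper, the cyclopentyl member's reaction forwards and the 3-pyridyl member's backwards add up to an exchange, whose energy is the cyclopentyl member's reaction energy less the 3-pyridyl member's.

Putting ωB97M-V/def2-TZVP in place of M06-2X/def2-TZVP shifts the 3-pyridyl member's reaction energy by +2.9 kcal/mol and the cyclopentyl member's by +2.2 kcal/mol; with its sign, the difference is +4.1 kcal/mol before and +3.4 kcal/mol after the change, 0.7 kcal/mol apart.

From 148 reactions of this class 206 pairs were formed and counted: a pair's difference changes by a median of 0.4 kcal/mol, against 1.7 kcal/mol for a reaction energy alone, both as sizes; in eight pairs out of ten the change is 0.7 kcal/mol or less; of 148 pairs with a lower member at M06-2X/def2-TZVP, that member is still the lower at ωB97M-V/def2-TZVP in 142, the other one in none, and the call is too close in 6; this pair is part of that count.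

In the case of one more pair from this class, the difference at ωB97M-V/def2-TZVP can be put equal to the one at M06-2X/def2-TZVP, a rule that is off by 0.7 kcal/mol or less eight times out of ten; of the 148 ranked pairs the ranking survives in 142; the 0.4 kcal/mol of a difference compares with 1.7 kcal/mol for a reaction energy on its own: at least double; what is measured is the change of level, not the error of either level.

The rule, applied to this pair, misses by 0.7 kcal/mol, within the 0.7 kcal/mol allowed; at M06-2X/def2-TZVP as at ωB97M-V/def2-TZVP, the lower reaction energy belongs to the 3-pyridyl member.

How often such an estimate holds was counted on some computed cases of the class; for further cases it may hold less often.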